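Student: How high is the barrier when `C=NC(N)CC` splits off ethane in a single step, and what does the transition state look like?

Tutor: Let me begin with what a forecaster thought on seeing nothing but the structures. The forecaster pictured the ethyl group leaving as ethane while the rest of the molecule collapsed into a dipole with a cumulated carbon-nitrogen-carbon chain. It reasoned that the hydrogen would have to cross a cramped cyclic array, not the roomier one that a retro-ene step enjoys. The forecaster argued that the hydrogen on the imine carbon should be hard to remove, and that nothing nearby would steady a negative charge there. It thought that the receiving alkyl carbon would find no stabilisation. The forecaster mistook the carbon-carbon bond to be cut for an unactivated single bond, though it is allylic to the imine and next to the amino group. In the forecaster's view the dipole should lie high in energy, with the amino group as the only help expected from the substituents. From all this the forecaster expected a barrier to suit such a demanding step. Since the products should lie above the reactant, the forecaster concluded that the transition state would be late. It pictured the hydrogen close to midway between its two carbons, and it expected the bond to the imine carbon to be stretched.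

Now let us read the drawn structures ourselves. In the labelled form the step is `C[CH2:7][CH:5](N)[N:8]=[CH2:4]>>N[CH:5]=[N+:8]=[CH-:4].C[CH3:7]`. H4 sits on the imine carbon C4, which is doubly bonded to N8. N8 is joined to C5, and C5 carries the amino group and the methylene carbon C7 of the ethyl group. On the way to `[CH-:4]=[N+:8]=[CH:5]N` and `C[CH3:7]`, C5-C7 breaks, C4-H4 breaks, and C7-H4 forms. The reacting atoms H4, C4, N8, C5 and C7 close a ring of five atoms at the transition state.

The geometry comes next, and the hydrogen is the place to start. The bond that lets it go begins with C4-H4 at 1.11 Å at the reactant end of the path, and the optimised saddle point has C4-H4 at 1.37 Å at the transition state. For this bond, the forecast of 1.38 Å for C4-H4 is 0.01 Å longer than the calculated value and counts as a hit. On the receiving side the saddle point shows C7-H4 at 1.44 Å, on the way to C7-H4 at 1.10 Å at the product end of the path. The blind forecast of 1.42 Å for C7-H4 at the transition state is 0.02 Å shorter than the calculated value and counts as a hit. The carbon-carbon bond starts from C5-C7 at 1.54 Å at the reactant end of the path and is found with C5-C7 at 2.47 Å at the transition state.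

How high does all this lie? A word on conventions: what follows is electronic energy at B3LYP-D3(BJ)/def2-SVP in the gas phase wherever nothing else is named, with each barrier counted from the minimum at the reactant end of the path. The climb to the saddle point comes out as a 68.1 kcal/mol barrier in electronic energy above the minimum at the reactant end of the path at B3LYP-D3(BJ)/def2-SVP in the gas phase. As to that height, the blind forecast of 66.0 kcal/mol for the barrier in electronic energy above the minimum at the reactant end of the path at B3LYP-D3(BJ)/def2-SVP in the gas phase lies 2.1 kcal/mol under the calculated value. Across the whole step the computed path has a reaction energy of 34.9 kcal/mol in electronic energy between the minima at the two ends of the path at B3LYP-D3(BJ)/def2-SVP in the gas phase.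

The remaining question is how far each bond has come at the saddle point. For that we need bond orders, and the bond orders are of Wiberg's kind, in the IAO basis and the charges are IAO charges. For the hydrogen's old bond, C4-H4 stands at 46% of its change in bond order at the transition state, and for its new one, C7-H4 stands at 46% of its change in bond order. For the carbon-carbon bond, C5-C7 stands at 72% of its change in bond order. Over the set, on average the three forming and breaking bonds stand at 55% of their change in bond order. Where that places the saddle point along the path: the blind forecast that the transition state would be late does not hold: the transition state is central. With the geometries unchanged, a better level, ωB97M-V/def2-TZVP, gives this step a barrier of 76.8 kcal/mol and a reaction energy of +41.3 kcal/mol.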